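Which bonds have to be made and broken in `O=[C:3]=[C:7](Cl)Cl.O=[C:8]=[C:9](Cl)Cl>>O=[C:3]1[C:7](Cl)(Cl)[C:8](=O)[C:9]1(Cl)Cl`? The step drawn here, read from left to right, is a [2+2] cycloaddition of two ketenes to a cyclobutane-1,3-dione.

What are the two molecules? They are one and the same compound, dichloroketene, and the labels tell the two copies apart: C3 and C7 belong to one copy, C8 and C9 to the other. In each copy an oxygen atom is double-bonded to a central carbon, C3 or C8, and that carbon is double-bonded to a carbon bearing two chlorine atoms, C7 or C9. The reacting atoms carry no hydrogen.

Which bonds change? Two bonds form and none breaks. C7-C8 forms and joins a chlorine-bearing carbon of one copy to the central carbon of the other. C3-C9 forms and makes the same kind of link the other way round. C7-C3 drops to a single bond, and C9-C8 drops to a single bond.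

What ring results? It is a four-membered ring of carbon atoms, with the carbonyl carbons C3 and C8 across from each other.

A barrier is counted from the separated molecules; the structures are the gas-phase ones throughout, and a solvent model is laid on them in single-point calculations; barriers are told in electronic energy, at B3LYP-D3(BJ)/def2-SVP.

In the gas phase this step's barrier is 7.8 kcal/mol; in a conductor-like polarizable continuum model of acetonitrile it is 4.1 kcal/mol; the shift with the change of medium is -3.7 kcal/mol.

Looking at all 45 counted steps of this class, eight of ten shifts lie from -6.5 kcal/mol to -3.3 kcal/mol, around a median of -4.7 kcal/mol; this step, itself counted, lies within that span.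

Where a further step of this class comes in, the barrier in the conductor-like model of acetonitrile is estimated as the one in the gas phase less 4.7 kcal/mol; the margin on that is 1.8 kcal/mol (so far does the span reach from its median); what the margin covers is the shift's spread among the counted steps, not a model's error.

On the present step 7.8 kcal/mol less 4.7 kcal/mol comes out at 3.1 kcal/mol, and the calculation in the conductor-like model of acetonitrile has 4.1 kcal/mol, so that 1.0 kcal/mol lies between the two, inside the margin; without the 4.7 kcal/mol of the rule the gap is 3.7 kcal/mol.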